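The question: for the step `CC(C)(C)O[C:2]1=[CH:6][CH2:7][N:4]=[N:3][C@H:1]1C>>CC(C)(C)O/[C:2](=[CH:1]\C)[CH:6]=[CH2:7].[N:3]#[N:4]`, how high is the barrier, and how far does that number differ from level to level?

In the drawn structures, C1-N3 and C7-N4 break, and the six-membered ring opens. C1-C2 rises to a double bond, C6-C7 rises to a double bond and C2-C6 drops to a single bond. N3 and N4, doubly bonded in the ring, leave as a triply bonded molecule of dinitrogen. C1 carries the methyl group and C2 the tert-butoxy group, and both groups stay in place on the diene. As drawn, from left to right, this step is a retro-Diels-Alder loss of dinitrogen from a 3,6-dihydropyridazine to a diene.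

The saddle point of this step and the minima on both sides were optimised at B3LYP-D3(BJ)/def2-SVP. Every other level in this answer is a single point on those geometries. Three questions are open. What does each change of level do to the barrier? How high is the barrier at each level? What reaction energy does each level give? What follows is electronic energy at B3LYP-D3(BJ)/def2-SVP in the gas phase wherever nothing else is named, with each barrier counted from the reactant at its lowest located minimum.

The shifts come first, one level after another. In electronic energy in the gas phase, the change from B3LYP-D3(BJ)/def2-SVP to B3LYP/6-31G(d)//B3LYP-D3(BJ)/def2-SVP moves the barrier, counted from the reactant at its lowest located minimum, by 0.1 kcal/mol, which counts as about the same. Turning to the next level, in electronic energy in the gas phase, the change from B3LYP-D3(BJ)/def2-SVP to B3LYP-D3(BJ)/def2-TZVP//B3LYP-D3(BJ)/def2-SVP lowers the barrier, counted from the reactant at its lowest located minimum, by 1.5 kcal/mol. The third single point brings a new name into the comparison: in electronic energy in the gas phase, the change from B3LYP-D3(BJ)/def2-SVP to M06-2X/6-311+G(d,p)//B3LYP-D3(BJ)/def2-SVP raises the barrier, counted from the reactant at its lowest located minimum, by 2.5 kcal/mol. For the last level in the order, in electronic energy in the gas phase, the change from B3LYP-D3(BJ)/def2-SVP to M06-2X/def2-TZVP//B3LYP-D3(BJ)/def2-SVP raises the barrier, counted from the reactant at its lowest located minimum, by 2.6 kcal/mol.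

The barriers themselves remain, taken in the same order of levels behind the geometry's own. In the calculation, the barrier in electronic energy above the reactant at its lowest located minimum in the gas phase, always with the saddle point and the minima on both sides as optimised at B3LYP-D3(BJ)/def2-SVP, comes to 9.9 kcal/mol at B3LYP-D3(BJ)/def2-SVP, 10.1 kcal/mol at B3LYP/6-31G(d), 8.4 kcal/mol at B3LYP-D3(BJ)/def2-TZVP, 12.4 kcal/mol at M06-2X/6-311+G(d,p) and 12.5 kcal/mol at M06-2X/def2-TZVP.

Now the other end of the step, with the diene and dinitrogen as separate molecules set against the ring. The step carries a reaction energy in electronic energy between the separate, relaxed molecules of the two sides at B3LYP-D3(BJ)/def2-SVP in the gas phase that comes to -30.3 kcal/mol. Next in the order comes a reaction energy in electronic energy between the separate, relaxed molecules of the two sides at B3LYP/6-31G(d)//B3LYP-D3(BJ)/def2-SVP in the gas phase that comes to -32.5 kcal/mol. The calculation then arrives at a reaction energy in electronic energy between the separate, relaxed molecules of the two sides at B3LYP-D3(BJ)/def2-TZVP//B3LYP-D3(BJ)/def2-SVP in the gas phase that comes to -36.5 kcal/mol. After that stands a reaction energy in electronic energy between the separate, relaxed molecules of the two sides at M06-2X/6-311+G(d,p)//B3LYP-D3(BJ)/def2-SVP in the gas phase that comes to -35.5 kcal/mol. The last level in the order yields a reaction energy in electronic energy between the separate, relaxed molecules of the two sides at M06-2X/def2-TZVP//B3LYP-D3(BJ)/def2-SVP in the gas phase that comes to -37.0 kcal/mol.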